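Before any calculation, the forecaster had the drawn structures, the bonds that change, the level, the medium and the question, and it saw no computed number. The reaction as drawn is `C(O[c:6]1ccc(Cl)[cH:9][cH:8]1)(Nc1nc(n([C@H]2[C@H](O)[C@H](O)[C@H](O2)C)cc1F)=O)=O.F[C:1](F)F>>[C@H:8]1([C:1](F)(F)F)[CH:9]C(=CC=[C:6]1OC(Nc1c(F)cn(c(=O)n1)[C@@H]1O[C@H](C)[C@@H](O)[C@H]1O)=O)Cl`. What happens here is an attack of a small carbon radical at a carbon of a six-membered aromatic ring. In the ring of the substrate, C6 bears an oxygen, C8 is bonded to C6, and C9 is bonded to C8. C1 is the carbon of the trifluoromethyl radical. C8-C1 forms, and C6-C8 and C8-C9 each drop to a single bond in the product drawn.

The forecaster thought the trifluoromethyl radical reactive and electrophilic, so it should add readily to the ring. The forecaster expected the oxygen on C6 to enrich C8 somewhat. It judged the chlorine a mild withdrawer that would slightly slow the attack. These effects should largely cancel, leaving the barrier close to that of a simple benzene ring. The forecaster reasoned that joining two species would cost an entropy penalty in free energy. It expected soft modes of the transition state to trim that penalty slightly. The forecaster concluded that the free-energy barrier should therefore exceed the electronic barrier. The forecaster reasoned that the strong new carbon-carbon bond should make the step clearly exothermic, so it expected an early transition state. The forecaster expected C8-C1 to remain long at that transition state, with C8 only starting to pyramidalise.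

Barriers start from the separate molecules, as gas-phase free energy (298 K, 1 atm, low modes after Grimme). The structures and energies rest on a neural network potential named OrbMol v2. Between the two sides of the drawn step stands a -9.0 kcal/mol reaction energy, between the separated, relaxed molecules of both sides. The addition itself faces a 15.3 kcal/mol barrier. The blind forecast of 13.0 kcal/mol for the barrier came out 2.3 kcal/mol too low. The path started from one initial conformer.

The geometries come next. The reactant ring has C6-C8 at 1.38 Å at the path's start and C8-C9 at 1.39 Å in the path's first minimum. The transition state shows C6-C8 measuring 1.41 Å at the saddle and C8-C9 at 1.41 Å at the saddle point. The product holds C6-C8 at 1.49 Å at the path's product end, C8-C9 at 1.50 Å at the product end and C8-C1 at 1.54 Å at the path's end. For the new bond, the saddle point has a C8-C1 separation of 2.18 Å at the saddle point. The guess of 2.30 Å for C8-C1 turned out 0.12 Å too long. The potential aims to copy ωB97M-V with def2-TZVPD. A shift fitted to DFT on similar steps raised the energy of the separated reactants by four tenths of a kcal/mol.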